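`C[C:7]([C-:8](C#N)[N+:2](c1cccc([N+](=O)[O-])c1)=[CH2:4])=[O:1]`

Which bonds among O1, C4, N2, C7 and C8 have to be made and broken in `C[C:7]([C-:8](C#N)[N+:2](c1cccc([N+](=O)[O-])c1)=[CH2:4])=[O:1]>>C[C:7]1=[C:8](C#N)[N:2](c2cccc([N+](=O)[O-])c2)[CH2:4][O:1]1`? The step drawn here, read from left to right, is a ring closure of an acyl azomethine ylide to a 4-oxazoline. The bond to be made is C4-O1, and the drawing breaks no bond outright. The open molecule, `[CH2:4]=[N+:2](c1cccc([N+](=O)[O-])c1)[C-:8](C#N)[C:7](C)=[O:1]`, carries a positive formal charge on N2 and a negative formal charge on C8. N2 is double-bonded to C4, a methylene carbon with two hydrogens, and single-bonded to C8 and to a benzene ring that has a nitro group meta to N2. C8 bears a cyano group and is joined to C7. C7 is a carbonyl carbon: it bears a methyl group and is double-bonded to O1. The atoms O1, C7, C8, N2 and C4 form an open chain, with O1 and C4 at its two ends. In the product, `C[C:7]1=[C:8](C#N)[N:2](c2cccc([N+](=O)[O-])c2)[CH2:4][O:1]1`, the new bond C4-O1 closes a five-membered ring. In the same step, C7-O1 drops to a single bond, N2-C4 drops to a single bond and C8-C7 rises to a double bond. N2 and C8 now bear no formal charge, and C4 is a methylene carbon bonded to both N2 and O1. Barriers from the reactant at its lowest located minimum, in electronic energy, in the gas phase, on geometries optimised at B3LYP-D3(BJ)/def2-SVP. Between B3LYP-D3(BJ)/def2-SVP and ωB97M-V/def2-TZVP this step's barrier moves by -1.1 kcal/mol: from 5.2 kcal/mol to 4.1 kcal/mol. In its class 55 steps are computed alike, median move -2.0 kcal/mol; the middle eight tenths reach from -2.6 kcal/mol to -0.7 kcal/mol: this step lies inside that span. Take the barrier at B3LYP-D3(BJ)/def2-SVP of a next step computed alike and add the median of its class; the barrier at ωB97M-V/def2-TZVP should lie within 1.3 kcal/mol of that: in eight of ten cases or more a counted step stayed within the allowance. The bare distance between this step's two barriers is 1.1 kcal/mol; the sum comes to 3.2 kcal/mol with the median, 0.9 kcal/mol away: within the allowance. None of the 55 steps counted is this step.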